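Let us start at the reactant end, with nothing yet changed, and just read what is drawn on the board. On one side we have `N#C[C:1]#[N+:8][O-:9]`: a linear chain in which a cyano group hangs on C1, C1 is triply bonded to N8, N8 carries the formal positive charge and O9 the formal negative one. On the other side we have `O=[N+]([O-])/[CH:2]=[CH:4]/C1CC1`: an alkene in which C2 bears the nitro group and C4 bears the cyclopropyl ring.

Now the product, `N#C[C:1]1=[N:8][O:9][C@H:4](C2CC2)[C@H:2]1[N+](=O)[O-]`. Reading around its new ring we meet C1, N8, O9, C4, C2 and come back to C1. Two bonds form: C1-C2 is a new bond between the two carbons, and O9-C4 is a new bond from the oxygen to the carbon with the cyclopropyl ring. Inside the partners, C1-N8 drops to a double bond, and C2-C4 drops to a single bond. The reacting atoms form a ring of five atoms at the transition state.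

So what do we want to know? How high does the energy stand along the way? Where on the path does the transition state lie? How many stages does the path have? And where does each new bond reach the midpoint of its change?

We need two conventions for what comes next. For the energies, barriers are counted from the complex of the two partners; unless something else is named they are given in electronic energy, in the gas phase, at B3LYP-D3(BJ)/def2-SVP. For the bonding, the bond orders are of Wiberg's kind, in the IAO basis and the charges are IAO charges.

We walk the path now, and we keep our eyes on the two gaps that have to close, carbon to carbon and oxygen to carbon. At our opening point, 3% into the stretch of the path in which the bonds change, the electronic energy at B3LYP-D3(BJ)/def2-SVP in the gas phase stands at 11.2 kcal/mol above the complex of the two partners; C1-C2 is 2.54 Å long (bond order 0.06), O9-C4 is 2.56 Å long (0.06).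

Next we look for the top. According to the calculation, the transition state comes at 30% of the stretch of the path in which the bonds change, and judged by how far the bond changes have come, the transition state is early. The height of that top comes out as a 17.3 kcal/mol barrier in electronic energy above the complex of the two partners at B3LYP-D3(BJ)/def2-SVP in the gas phase. On the same geometries, the second treatment yields an 18.7 kcal/mol barrier in electronic energy above the complex of the two partners at ωB97M-V/def2-TZVP//B3LYP-D3(BJ)/def2-SVP in the gas phase.

What about the number of stages? Computed from end to end, the path has a single stage.

Now the two midpoints, each bond taken for itself. On the carbon side, C1-C2 reaches half of its change at 42% of the stretch of the path in which the bonds change. On the oxygen side, O9-C4 reaches half of its change at 55% of that stretch.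

What remains is the product end, where we look once again at the same two contacts and at the energy, with the five-membered ring of the product drawn beside them. There, 98% into the stretch of the path in which the bonds change, the electronic energy at B3LYP-D3(BJ)/def2-SVP in the gas phase stands at 23.0 kcal/mol below the complex of the two partners; C1-C2 is 1.53 Å long (bond order 0.96), O9-C4 is 1.63 Å long (0.79).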